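`C[C:4](=[CH2:8])[CH2:6][O:7][C:9](C(F)(F)F)=[NH:1]`

Let me start with the bonds. N1-C8 forms. O7-C6 breaks. C9-O7 rises to a double bond, and C6-C4 rises to a double bond as well. N1-C9 drops to a single bond, and so does C4-C8. I read the two structures. In `[CH2:8]=[C:4](C)[CH2:6][O:7][C:9](=[NH:1])C(F)(F)F`, O7 links C6 and C9. In `[CH2:6]=[C:4](C)[CH2:8][NH:1][C:9](=[O:7])C(F)(F)F`, N1 links C8 and C9. The methyl group stays on C4, and the trifluoromethyl group stays on C9. Now I count the reacting atoms: N1, C9, O7, C6, C4 and C8. At the transition state they form a ring of six atoms, a chair.

There is one molecule here and no partner to separate from. I have four questions. How high is the saddle point? From which minimum do I count it? Does the number move when I change the level on fixed geometries? Does it move in a continuum medium? I take them in turn.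

I fix my convention now: the level is ωB97M-V/def2-TZVP//B3LYP-D3(BJ)/def2-SVP in the gas phase and the energies are given in electronic energy, unless something else is named; a barrier is counted from the reactant at its lowest located minimum. The climb for this rearrangement comes out as a barrier of 37.2 kcal/mol in electronic energy above the reactant at its lowest located minimum at ωB97M-V/def2-TZVP//B3LYP-D3(BJ)/def2-SVP in the gas phase.

Next, the starting point. The end of the path gives me a second place to count from. That count stands at a barrier of 37.2 kcal/mol in electronic energy above the minimum at the reactant end of the path at ωB97M-V/def2-TZVP//B3LYP-D3(BJ)/def2-SVP in the gas phase.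

Now the level. I keep the geometries and swap the energy method. Keeping the structures of the saddle point and of the minima on both sides as B3LYP-D3(BJ)/def2-SVP gave them, the barrier in electronic energy above the reactant at its lowest located minimum in the gas phase is 32.8 kcal/mol at B3LYP-D3(BJ)/def2-SVP, 31.2 kcal/mol at B3LYP-D3(BJ)/def2-TZVP, 36.4 kcal/mol at PBE0-D3(BJ)/def2-SVP, 36.6 kcal/mol at ωB97X-D/6-311+G(d,p) and 37.2 kcal/mol at ωB97M-V/def2-TZVP.

I want each shift on its own. I start with the basis set: in electronic energy in the gas phase, the change from B3LYP-D3(BJ)/def2-SVP to B3LYP-D3(BJ)/def2-TZVP//B3LYP-D3(BJ)/def2-SVP lowers the barrier, counted from the reactant at its lowest located minimum, by 1.6 kcal/mol. I move on to another functional: in electronic energy in the gas phase, the change from B3LYP-D3(BJ)/def2-SVP to PBE0-D3(BJ)/def2-SVP//B3LYP-D3(BJ)/def2-SVP raises the barrier, counted from the reactant at its lowest located minimum, by 3.6 kcal/mol. In the third comparison, in electronic energy in the gas phase, the change from B3LYP-D3(BJ)/def2-SVP to ωB97X-D/6-311+G(d,p)//B3LYP-D3(BJ)/def2-SVP raises the barrier, counted from the reactant at its lowest located minimum, by 3.8 kcal/mol.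

The medium comes last. I take one solvent, then the other, with two models each. Going from the gas phase to a conductor-like polarizable continuum model of toluene at B3LYP-D3(BJ)/def2-SVP, in electronic energy, lowers the barrier, counted from the reactant at its lowest located minimum, by 1.3 kcal/mol. The second model of that solvent comes next: going from the gas phase to the SMD (solvation model based on density) continuum model of toluene at B3LYP-D3(BJ)/def2-SVP, in electronic energy, lowers the barrier, counted from the reactant at its lowest located minimum, by 1.6 kcal/mol.

Now the other solvent. Going from the gas phase to a conductor-like polarizable continuum model of acetonitrile at B3LYP-D3(BJ)/def2-SVP, in electronic energy, lowers the barrier, counted from the reactant at its lowest located minimum, by 2.5 kcal/mol. Its second model closes my list: going from the gas phase to the SMD (solvation model based on density) continuum model of acetonitrile at B3LYP-D3(BJ)/def2-SVP, in electronic energy, lowers the barrier, counted from the reactant at its lowest located minimum, by 2.9 kcal/mol.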